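`CC(=O)/[CH:1]=[S+:6]/[O-:7].C[C:3]#[C:5]c1ccoc1`

Five atoms make up the ring in which the bonds change, C1, S6, O7, C5 and C3, and they meet in this reaction: `CC(=O)/[CH:1]=[S+:6]/[O-:7].C[C:3]#[C:5]c1ccoc1>>CC(=O)[C@H:1]1[S:6][O:7][C:5](c2ccoc2)=[C:3]1C`. The step drawn here, read from left to right, is a 1,3-dipolar cycloaddition of a sulfine (a thiocarbonyl oxide) to an alkyne. This sulfine has two forms, and this step starts from the one with the larger group on carbon across from the oxygen; its barrier and reaction energy count from that form alone.

Partner A is `CC(=O)/[CH:1]=[S+:6]/[O-:7]`, which bears C1, S6 and O7, and partner B is `C[C:3]#[C:5]c1ccoc1`, which bears C3 and C5. C1 carries a hydrogen and an acetyl group, and S6 stands between C1 and O7. C3 carries a methyl group, and C5 carries a furan ring.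

Which bonds have to form? C1 must bond to C3 and O7 must bond to C5, so two new bonds close the ring. Which drawn bonds change with them? C1-S6 drops to a single bond, and C3-C5, drawn triple in partner B, is drawn double in the product. How far has each new bond come at the saddle point, and how high does the path climb to reach it?

Around the ring, the optimised structure has lengths of 2.17 Å for C1-C3 and 2.24 Å for O7-C5 at the transition state. The ring closes with a C1-C3 distance of 1.52 Å at the product end of the path and an O7-C5 distance of 1.37 Å.

How much bonding do those distances carry? Bond orders are Wiberg bond orders in the IAO basis and charges are IAO charges, at B3LYP-D3(BJ)/def2-SVP. The bond order of O7-C5 at the transition state, 0.26, is smaller than that of C1-C3, 0.36. The bonds of the starting framework show a C1-S6 bond order of 1.28 at the transition state, a C3-C5 bond order of 2.33 and an S6-O7 bond order of 1.18.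

Where between reactant and product does this structure lie? The transition state is early, and the two forming bonds have made 31% of their change in bond order on average at the transition state. Do the bonds shift in one movement or in separate stages? Along the path the bonds change in one stage, with a synchronicity of 0.81 at the transition state.

Energies come next. Unless something else is named, barriers are counted from the complex of the two partners and given in electronic energy, in the gas phase, at ωB97M-V/def2-TZVP//B3LYP-D3(BJ)/def2-SVP.

Which partner supplies electrons as the ring builds? The gap from the HOMO of partner B to the LUMO of partner A at B3LYP-D3(BJ)/def2-SVP, 2.7 eV, is smaller than the gap from the HOMO of partner A to the LUMO of partner B at B3LYP-D3(BJ)/def2-SVP, 7.1 eV. Partner B has given up 0.13 e of charge at the transition state, and partner A has taken up 0.13 e of charge at the transition state.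

What does it cost to bend each partner into shape? The electronic distortion energy of partner A at B3LYP-D3(BJ)/def2-SVP in the gas phase, 13.4 kcal/mol, and that of partner B, 13.5 kcal/mol, are about the same.

How high is the climb to the saddle point? This step has a barrier of 29.0 kcal/mol in electronic energy above the complex of the two partners at ωB97M-V/def2-TZVP//B3LYP-D3(BJ)/def2-SVP in the gas phase.

Where does the path end once both new bonds stand? The calculation gives a reaction energy that comes to -45.2 kcal/mol in electronic energy between the minima at the two ends of the path at ωB97M-V/def2-TZVP//B3LYP-D3(BJ)/def2-SVP in the gas phase.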